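`C[C:9](N)=[O:7].N/[CH:6]=[CH:4]\N`

The bonds of this step change within a ring of four reacting atoms at the saddle point, C9, O7, C6 and C4: `C[C:9](N)=[O:7].N/[CH:6]=[CH:4]\N>>C[C:9]1(N)[O:7][CH:6](N)[CH:4]1N`. The class of this step gathers steps that start from two molecules, drawn from a public data set and recomputed at one level, in each of which, as here, a carbon-carbon bond forms, a carbon-oxygen bond forms, a carbon-carbon double bond becomes a single bond and a carbon-oxygen double bond becomes a single bond. Membership goes by the changing bonds and by which of them share an atom, not by what else the molecules bear; the largest member has 10 non-hydrogen atoms. One partner is acetamide: C9 is the carbonyl carbon, doubly bonded to O7, and it carries a methyl group and an amino group. The other partner is diaminoethene, drawn as the cis isomer, with C4 and C6 joined by a double bond and each carrying one amino group and one hydrogen. The two partners are linked at both ends of these double bonds: C9-C4 forms between the carbonyl carbon and one alkene carbon, and O7-C6 forms between the carbonyl oxygen and the other alkene carbon. C4-C6 drops to a single bond, and C9-O7 drops to a single bond. New in the product is a four-membered ring, an oxetane, closed by C9-C4 and O7-C6. C9 is now a saturated ring carbon bearing the methyl group, the amino group, O7 and C4; O7 is the ring oxygen between C9 and C6; C4 and C6 are saturated ring carbons, each bearing its amino group and its hydrogen. In this class two molecules meet at the saddle point; level, geometries and harmonic frequencies: B3LYP-D3(BJ)/def2-SVP; ideal gases, 298.15 K, 1 atm each; barriers count from the separated molecules. To reach a free energy of activation the electronic barrier is corrected for zero-point energy, for thermal enthalpy and, through minus the temperature times its change, for entropy. +16.4 kcal/mol: that is the correction of this step, whose barrier is 40.8 kcal/mol in electronic energy and 57.2 kcal/mol in free energy. The entropy term alone comes to +15.9 kcal/mol: at the saddle point two molecules move as one unit, and free motion has turned into vibration. 181 steps of the class are counted: their median correction is +13.7 kcal/mol, and four of five run from +12.1 kcal/mol to +15.3 kcal/mol; this step's correction lies over that range. A margin of 1.6 kcal/mol around the electronic barrier plus 13.7 kcal/mol took in at least four in five of these steps: keep it for a further step. The rule's answer for this step is 54.5 kcal/mol, the calculated barrier 57.2 kcal/mol; they part by 2.7 kcal/mol: outside the margin.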